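Here is the problem as it is set. The cyclic imine `CC1(N)C=NC1` and propene `C=CC` join in one step to the bicyclic amine `CC1CC2N1CC2(C)N`, written with labels as `CC1(N)C[N:1]=[CH:3]1.C[CH:2]=[CH2:9]>>CC1(N)C[N:1]2[CH:3]1[CH2:9][CH:2]2C`. We are asked how high the barrier is and what the reaction energy is. On the convention: what follows is electronic energy at B3LYP-D3/TZVP in the gas phase wherever nothing else is named, with each barrier counted from the separate reactants, each as the data set optimised it on its own. The saddle point and the energies, at B3LYP-D3/TZVP, come from the RGD1 data set, which assigned the saddle point to this reaction with a trained classifier and reports no path followed from it at a DFT level; ours, on the data set's geometries, are the bond orders and charges, at B3LYP-D3(BJ)/def2-SVP.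

We read the structures before anything else. The imine sits inside a four-membered ring, with N1 doubly bonded to C3. The ring carbon next to C3 carries a methyl group and an amino group, and a methylene group links that carbon to N1. Propene has its double bond between C2, which carries the methyl group, and the methylene carbon C9. In the product a second four-membered ring shares the N1 and C3 edge with the old one. So two new bonds are needed: C3-C9 forms and C2-N1 forms. In the drawn structures C2-C9 drops to a single bond, and C3-N1 drops to a single bond as well. The four reacting atoms make a ring of four at the transition state.

What kind of saddle point should we picture? The forecaster reasoned that a thermal closure of two double bonds into a four-membered ring is electronically disfavoured. It expected the transition state to ease this by being very uneven in how far the two new bonds are formed. The forecaster thought the carbon-carbon bond would be the further formed, since the unsubstituted end of propene should be the more accessible and reactive end. It reasoned that bonding there would leave odd-electron or cationic character on C2, where the methyl group could stabilise it. The carbon-nitrogen contact was therefore expected to be much the longer of the two. For the barrier the forecaster expected a value typical of a forbidden four-centre closure, with some extra cost expected from building a second small ring onto the one present.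

Now we put the distances on the board. The calculation gives C3-C9 at 2.04 Å and C2-N1 at 2.11 Å at the transition state. On the carbon-carbon contact: the forecast of 2.05 Å for C3-C9 is 0.01 Å longer than the calculated value and counts as a hit. On the carbon-nitrogen contact: the forecast of 2.45 Å for C2-N1 is 0.34 Å longer than the calculated value.

How much bonding do those distances carry? A word on definitions: bond orders are Wiberg bond orders in the IAO basis and charges are IAO charges, at B3LYP-D3(BJ)/def2-SVP on the data set's geometries. For the two new bonds the calculation gives this comparison: the bond order of C2-N1 at the transition state, 0.30, is smaller than that of C3-C9, 0.41. The two old double bonds appear as C2-C9 with a bond order of 1.22 at the transition state and C3-N1 with a bond order of 1.21. On the average of the new bonds: the two forming bonds have made 36% of their change in bond order on average. In the calculation's classification, the transition state is early.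

Where does the charge sit on the four-membered array? On the propene side the calculation finds a charge of -0.46 e on C9 at the transition state and a charge of 0.11 e on C2. On the imine side it finds a charge of -0.52 e on N1 and a charge of 0.10 e on C3.

That brings us to the energies. For the climb the calculation gives a barrier in electronic energy at B3LYP-D3/TZVP in the gas phase (above the separate reactants, each as the data set optimised it on its own) that comes to 63.2 kcal/mol. On the barrier height: the blind forecast of 42.0 kcal/mol for the barrier in electronic energy at B3LYP-D3/TZVP in the gas phase (above the separate reactants, each as the data set optimised it on its own) lies 21.2 kcal/mol under the calculated value. For the balance between the two sides the calculation gives a reaction energy of -8.4 kcal/mol in electronic energy at B3LYP-D3/TZVP in the gas phase (between the molecules of the two sides, each as the data set optimised it on its own). For the way back we write down a 71.6 kcal/mol reverse barrier in electronic energy at B3LYP-D3/TZVP in the gas phase (above the product as the data set optimised it on its own).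

Answer: a barrier of 63.2 kcal/mol in electronic energy at B3LYP-D3/TZVP in the gas phase (above the separate reactants, each as the data set optimised it on its own); a reaction energy of -8.4 kcal/mol in electronic energy at B3LYP-D3/TZVP in the gas phase (between the molecules of the two sides, each as the data set optimised it on its own).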